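In `CC[C:3]#[N+:6][O-:7].COC(=O)[C:4]#[C:2]C(F)(F)F>>CC[c:3]1[n:6][o:7][c:4](C(=O)OC)[c:2]1C(F)(F)F`, which bonds change, between which atoms, and how high is the barrier of this step?

The ring of atoms in which the bonds change has five members at the saddle point: C3, N6, O7, C4 and C2, in that order around the ring. As drawn, from left to right, this step is a 1,3-dipolar cycloaddition of a nitrile oxide to an alkyne.

The nitrile oxide is `CC[C:3]#[N+:6][O-:7]`. Its reacting chain runs from C3 through N6 to O7. C3 carries an ethyl group and is drawn with a triple bond to N6. N6 has a formal positive charge, and O7, joined to N6 by a single bond, has a formal negative charge.

The alkyne is `COC(=O)[C:4]#[C:2]C(F)(F)F`. Its triple bond joins C4 and C2. C4 carries a methyl ester group through the carbonyl carbon, and C2 carries a trifluoromethyl group. Neither alkyne carbon bears hydrogen. The two ends of the alkyne are different, and the drawing pairs them with the ends of the nitrile oxide in one specific way: the carbon end meets C2, and the oxygen end meets C4.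

Two bonds form. C3-C2 joins the carbon end of the nitrile oxide to the carbon bearing the trifluoromethyl group, and O7-C4 joins the oxygen end to the carbon bearing the ester group. No bond is drawn as breaking. The triple bond C3-N6 drops to a double bond, and the triple bond C2-C4 drops to a double bond.

The product is `CC[c:3]1[n:6][o:7][c:4](C(=O)OC)[c:2]1C(F)(F)F`. New in it is a ring closed by C3-C2 and O7-C4, in which nitrogen and oxygen are neighbours. C3 now bears the ethyl group as a ring carbon, C2 the trifluoromethyl group and C4 the ester group, and the formal charges on N6 and O7 are gone. Every atom of both molecules stands in this one product.

B3LYP-D3(BJ)/def2-SVP for energies, geometries and harmonic frequencies alike, ideal gases at 298.15 K and 1 atm each; in this class two molecules meet at the saddle point, and barriers count from the separated molecules. The Gibbs free energy of activation is the electronic barrier plus the changes in zero-point energy and thermal enthalpy, plus the entropy term, which is minus the temperature times the change in entropy. The barrier goes from 3.4 kcal/mol in electronic energy to 18.3 kcal/mol in free energy: by +14.9 kcal/mol. Two molecules become one unit at the saddle point, so free motion turns into vibration: the entropy term alone comes to +14.7 kcal/mol. In the 118 reactions counted for this class the median correction is +13.4 kcal/mol, four in five from +11.8 kcal/mol to +15.2 kcal/mol; here it lies inside that range. What to try on a further reaction of the class: add 13.4 kcal/mol, allow a margin of 1.8 kcal/mol; at least four cases in five stayed inside that. 3.4 kcal/mol plus 13.4 kcal/mol makes 16.8 kcal/mol; computed: 18.3 kcal/mol; the gap, 1.5 kcal/mol, lies inside the margin.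

How often such an estimate holds was counted on some computed cases of the class; for further cases it may hold less often.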